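`c1coc(/[CH:4]=[CH:7]/[CH:5]=[CH2:8])c1.O=C/[CH:6]=[CH:1]/Cl`

Notes to self on what "the barrier" means for this cycloaddition. Bonds to begin with: C8-C1 forms and C4-C6 forms. C8-C5 drops to a single bond, C7-C4 drops to a single bond and C1-C6 drops to a single bond, while C5-C7 rises to a double bond. The diene is `[CH2:8]=[CH:5]/[CH:7]=[CH:4]/c1ccco1`, with the furan ring on C4. The other partner is `O=C/[CH:6]=[CH:1]/Cl`, with chlorine on C1 and the aldehyde group on C6. The whole thing with labels: `c1coc(/[CH:4]=[CH:7]/[CH:5]=[CH2:8])c1.O=C/[CH:6]=[CH:1]/Cl>>O=C[C@H:6]1[C@@H:4](c2ccco2)[CH:7]=[CH:5][CH2:8][C@@H:1]1Cl`. At the transition state the reacting atoms form a ring of six atoms, endo, with the diene s-cis.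

Open questions: how high is the saddle point, and how does that number change with the kind of energy quoted and with the method used on the same geometries?

Convention, said once: the level is ωB97M-V/def2-TZVP//B3LYP-D3(BJ)/def2-SVP in the gas phase and the energies are given in electronic energy, unless something else is named; a barrier is counted from the separated molecules. In that convention I get a barrier of 16.5 kcal/mol in electronic energy above the separated molecules at ωB97M-V/def2-TZVP//B3LYP-D3(BJ)/def2-SVP in the gas phase.

Now the kinds of energy, one after another. Zero-point energy comes next, and with it the calculation gives a barrier of 18.3 kcal/mol in electronic energy with zero-point energy above the separated molecules at ωB97M-V/def2-TZVP//B3LYP-D3(BJ)/def2-SVP in the gas phase. The enthalpy of activation is the gap in enthalpy between the saddle point and the starting molecules, meaning the electronic gap with zero-point and thermal corrections put on both sides. For this step it comes out as a barrier of 17.5 kcal/mol in enthalpy above the separated molecules at ωB97M-V/def2-TZVP//B3LYP-D3(BJ)/def2-SVP in the gas phase. As a shift, going from electronic energy to enthalpy at B3LYP-D3(BJ)/def2-SVP in the gas phase moves the barrier, counted from the separated molecules, by 1.0 kcal/mol, which counts as about the same. The free energy is the next stop: going from electronic energy to free energy (harmonic, 1 atm) at B3LYP-D3(BJ)/def2-SVP in the gas phase raises the barrier, counted from the separated molecules, by 15.1 kcal/mol. The resulting number is a barrier of 31.6 kcal/mol in free energy (harmonic, 1 atm) above the separated molecules at ωB97M-V/def2-TZVP//B3LYP-D3(BJ)/def2-SVP in the gas phase. Changing the standard state leaves a barrier of 29.7 kcal/mol in free energy (harmonic, 1 M) above the separated molecules at ωB97M-V/def2-TZVP//B3LYP-D3(BJ)/def2-SVP in the gas phase. With the other treatment of low modes, at that same standard state, I note a barrier of 30.7 kcal/mol in free energy (low modes after Grimme, 1 M) above the separated molecules at ωB97M-V/def2-TZVP//B3LYP-D3(BJ)/def2-SVP in the gas phase.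

Then the methods, geometries kept fixed: the barrier in electronic energy above the separated molecules in the gas phase, always with the saddle point and the minima on both sides as optimised at B3LYP-D3(BJ)/def2-SVP, comes to 9.2 kcal/mol at B3LYP-D3(BJ)/def2-SVP, 20.0 kcal/mol at B3LYP/6-31G(d), 12.2 kcal/mol at M06-2X/6-31G(d), 16.2 kcal/mol at M06-2X/def2-TZVP and 16.5 kcal/mol at ωB97M-V/def2-TZVP. Against the geometry's own method, in electronic energy in the gas phase, the change from B3LYP-D3(BJ)/def2-SVP to B3LYP/6-31G(d)//B3LYP-D3(BJ)/def2-SVP raises the barrier, counted from the separated molecules, by 10.9 kcal/mol. Likewise, in electronic energy in the gas phase, the change from B3LYP-D3(BJ)/def2-SVP to M06-2X/6-31G(d)//B3LYP-D3(BJ)/def2-SVP raises the barrier, counted from the separated molecules, by 3.0 kcal/mol. And in electronic energy in the gas phase, the change from B3LYP-D3(BJ)/def2-SVP to M06-2X/def2-TZVP//B3LYP-D3(BJ)/def2-SVP raises the barrier, counted from the separated molecules, by 7.0 kcal/mol.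

One entry remains for the free-energy list, which I keep for the end of these notes: a barrier of 32.5 kcal/mol in free energy (low modes after Grimme, 1 atm) above the separated molecules at ωB97M-V/def2-TZVP//B3LYP-D3(BJ)/def2-SVP in the gas phase.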